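I start where the forecaster started, with nothing but two drawn molecules. The forecaster reasoned that a three-atom unit with a formal negative charge on one nitrogen and a formal positive charge on the next should add across a carbon-carbon double bond in a single act. It pictured both new bonds partly made at one saddle point.

I pin down the players before going on. I note that partner A is `C[N-:8][N+:4]#[C:9]C(F)(F)F`, which bears N4, N8 and C9, and partner B is `[CH2:1]=[C:7](C)CO`, which bears C1 and C7. In partner A, N8 bears a methyl group, and C9 bears the trifluoromethyl group. In partner B, C1 is the methylene end. C7 bears a methyl group and a hydroxymethyl group. C9-C1 forms. N8-C7 forms. The product is `CN1N=C(C(F)(F)F)C[C@]1(C)CO`, and its ring has five members.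

Now the lengths, as the forecaster saw them. The forecaster thought that the trifluoromethyl group should make C9 hungrier for electrons. It reasoned that C1 should be the open and more nucleophilic end of the alkene. The forecaster concluded that C9-C1 should be the shorter contact at the saddle point. It expected N8-C7 to be the longer one, since C7 carries two carbon groups.

Then the barrier. The forecaster argued that such a three-atom unit should be reactive. It thought the trifluoromethyl group should bring the frontier orbitals of the two molecules closer. It expected some cost from the two groups on C7 and from bending both molecules into shape. The forecaster judged that the barrier should still stay within easy reach.

Then the position of the saddle point. The forecaster reasoned that trading two pi bonds for two sigma bonds should release a great deal of heat. It inferred that the saddle point should come early, with both new contacts still long.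

That is the forecast. I turn to the calculation, geometry to begin with. The reacting atoms form a ring of five atoms at the transition state. In the optimised structure I find a C9-C1 distance of 2.33 Å at the transition state. On that contact, the forecast of 2.20 Å for C9-C1 came out 0.13 Å too short, which counts as a hit. The other contact shows an N8-C7 distance of 2.54 Å. The forecast of 2.50 Å for N8-C7 came out 0.04 Å too short, which counts as a hit. For scale, the closed ring has a C9-C1 distance of 1.51 Å at the product end of the path and an N8-C7 distance of 1.49 Å.

How far have the bonds come? One convention before I answer: by bond order is meant the Wiberg bond order in the IAO basis, by charge the IAO charge, at B3LYP-D3(BJ)/def2-SVP. With that fixed, C9-C1 has made 24% of its change in bond order at the transition state, and N8-C7 has made 17% of its change in bond order. I also note that on average the two forming bonds stand at 20% of their change in bond order. As to where the saddle point sits on the path, the blind forecast that the transition state would be early holds: the transition state is early.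

What does bending cost? I need energies now, and their convention: the level is ωB97M-V/def2-TZVP//B3LYP-D3(BJ)/def2-SVP in the gas phase and the energies are given in enthalpy, unless something else is named; a barrier is counted from the separated molecules. The calculation asks for 10.5 kcal/mol of electronic energy to distort partner A into its transition-state shape at B3LYP-D3(BJ)/def2-SVP in the gas phase. It asks for 7.2 kcal/mol of electronic energy to distort partner B into its transition-state shape at B3LYP-D3(BJ)/def2-SVP in the gas phase. Against these stands an electronic interaction energy of -16.6 kcal/mol between the two distorted partners at the transition state at B3LYP-D3(BJ)/def2-SVP in the gas phase. The whole reaction has a reaction energy in enthalpy between the separate, relaxed molecules of the two sides at ωB97M-V/def2-TZVP//B3LYP-D3(BJ)/def2-SVP in the gas phase that comes to -71.5 kcal/mol.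

The climb remains. At the geometry level I get a barrier of 1.0 kcal/mol in electronic energy above the separated molecules at B3LYP-D3(BJ)/def2-SVP in the gas phase. The figure I was after is a barrier of 7.1 kcal/mol in enthalpy above the separated molecules at ωB97M-V/def2-TZVP//B3LYP-D3(BJ)/def2-SVP in the gas phase. Regarding the height, the blind forecast of 12.0 kcal/mol for the barrier in enthalpy above the separated molecules at ωB97M-V/def2-TZVP//B3LYP-D3(BJ)/def2-SVP in the gas phase came out 4.9 kcal/mol too high.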